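In `C/[N:7]=[C:1](\C)[O:3][c:5]1cccc(C(=O)C(F)(F)F)c1>>C[N:7]([C:1](C)=[O:3])[c:5]1cccc(C(=O)C(F)(F)F)c1`, C5-N7 has to be made and C5-O3 has to be broken. One bond forms, one breaks, and both end at the same ring carbon, C5.

Which atoms stand where at the start? In `C/[N:7]=[C:1](\C)[O:3][c:5]1cccc(C(=O)C(F)(F)F)c1`, C1 carries a methyl group, a double bond to N7 and a single bond to O3. N7 carries a second methyl group. O3 links C1 to C5, a carbon of the benzene ring. That ring bears one further substituent, a ketone carbonyl with a trifluoromethyl group, meta to C5.

What happens at C1? C5 takes N7 in place of O3, and the chain between them has to reorganise. C1-N7 drops to a single bond. O3-C1 rises to a double bond. The double bond of the drawing thus passes from the nitrogen side of C1 to the oxygen side.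

What stands at the end? In `C[C:1](=[O:3])[N:7](C)[c:5]1cccc(C(=O)C(F)(F)F)c1`, N7 bears three carbons: its methyl group, C1 and C5. C1 is the carbonyl carbon of an amide, with O3 as its oxygen and its methyl group in place. O3 has no link left to the ring.

What stays untouched? Both methyl groups, the ketone and its trifluoromethyl group stand on the same atoms on both sides of the arrow. Reactant and product are isomers, and a single molecule does all of this: the ring passes from oxygen to nitrogen across C1.

How high is the barrier between these two structures? Each number in a solvent rests on single points at the gas-phase geometries, in electronic energy at B3LYP-D3(BJ)/def2-SVP, and is set against the gas phase; the barrier is counted from the minimum at the reactant end of the path; up to 0.5 kcal/mol counts as about the same. For this passage of C5 from O3 to N7, the calculation gives a barrier of 38.9 kcal/mol in the gas phase.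

The conductor-like model lowers the barrier by 3.1 kcal/mol in acetonitrile and lowers it by 1.7 kcal/mol in toluene. SMD lowers the barrier by 3.4 kcal/mol in acetonitrile and lowers it by 2.1 kcal/mol in toluene. Which of the two continuum models is used, the conductor-like one or SMD, moves the barrier by no more than 0.5 kcal/mol for either solvent.

By charge is meant the IAO charge. The labelled atoms are C1, the carbon that bears the methyl group between oxygen and nitrogen, O3, the oxygen, N7, the nitrogen with its methyl group, and C5, the ring carbon; at them C5-N7 forms, C5-O3 breaks, O3-C1 rises to a double bond and C1-N7 drops to a single bond. The labelled atoms bear about as much charge, whatever its sign, at the transition state as at the reactant end of the path. Of every 100 steps computed alike whose labelled atoms bear about as much charge, signs aside, at the transition state, acetonitrile in the conductor-like model lowers the barrier in 46, leaves it about the same in 36 and raises it in 18: this step is one of the 46 with the lower barrier; in SMD acetonitrile lowers this step's barrier.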